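`COC(=O)[N:9]=[N+:2]=[N-:5].FC(F)C[C:7]#[CH:8]`

Start with what sits on the reacting atoms. N9, at one end of the azide chain, carries the methoxycarbonyl group. C7, the inner alkyne carbon, carries the difluoroethyl group, and C8, the outer alkyne carbon, carries a hydrogen. Write the whole reaction down: `COC(=O)[N:9]=[N+:2]=[N-:5].FC(F)C[C:7]#[CH:8]>>COC(=O)[n:9]1[n:2][n:5][c:7](CC(F)F)[cH:8]1`. The step drawn here, read from left to right, is a 1,3-dipolar cycloaddition of an azide to an alkyne. Which bonds are new? N9-C8 and N5-C7 are the new bonds, and they close a ring through N2.

What would you expect from the structures alone? The forecaster expected the barrier to sit a little below that of an unactivated azide, because the group on N9 should narrow the frontier orbital gap with the alkyne. The forecaster reasoned that two sigma bonds would replace two pi bonds, which should release a large amount of energy. It reasoned that conjugation of N9 with the carbonyl would add a little stabilisation to the product.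

So how high is the barrier? For everything that comes now, energies are given in electronic energy at ωB97M-V/def2-TZVP//B3LYP-D3(BJ)/def2-SVP in the gas phase and a barrier is counted from the separated molecules, unless something else is named. The calculation arrives at a barrier that comes to 20.8 kcal/mol above the separated molecules, in electronic energy at ωB97M-V/def2-TZVP//B3LYP-D3(BJ)/def2-SVP in the gas phase. The blind forecast of 22.0 kcal/mol for the barrier in electronic energy above the separated molecules at ωB97M-V/def2-TZVP//B3LYP-D3(BJ)/def2-SVP in the gas phase turned out 1.2 kcal/mol too high, which counts as a hit.

From where do you count, though? Two partners can also start from the complex that they form, and that start gives a barrier that comes to 26.8 kcal/mol above the complex of the two partners, in electronic energy at ωB97M-V/def2-TZVP//B3LYP-D3(BJ)/def2-SVP in the gas phase. Now look at the same two starting points at the level that made the geometries. Counted from the complex of the two partners the barrier in electronic energy at B3LYP-D3(BJ)/def2-SVP in the gas phase is 8.3 kcal/mol higher than counted from the separated molecules. The depth of the complex is no sharp number here: in a double-zeta basis close partners borrow each other's basis functions, and that lowers both the complex and the transition state by a few kcal/mol against the separated molecules.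

Next, leave the structures alone and turn to the method. Does the method move the barrier? The barrier in electronic energy above the separated molecules in the gas phase, always with the saddle point and the minima on both sides as optimised at B3LYP-D3(BJ)/def2-SVP, comes to 13.6 kcal/mol at B3LYP-D3(BJ)/def2-SVP, 17.5 kcal/mol at PBE0-D3(BJ)/def2-TZVP, 18.2 kcal/mol at ωB97X-D/def2-SVP and 20.8 kcal/mol at ωB97M-V/def2-TZVP. Take the shifts one at a time: going from B3LYP-D3(BJ)/def2-SVP to PBE0-D3(BJ)/def2-TZVP//B3LYP-D3(BJ)/def2-SVP, in electronic energy in the gas phase, raises the barrier, counted from the separated molecules, by 3.9 kcal/mol. Likewise, going from B3LYP-D3(BJ)/def2-SVP to ωB97X-D/def2-SVP//B3LYP-D3(BJ)/def2-SVP, in electronic energy in the gas phase, raises the barrier, counted from the separated molecules, by 4.6 kcal/mol.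

Where does the step lead? The calculation finds a -68.3 kcal/mol reaction energy between the separate, relaxed molecules of the two sides, in electronic energy at ωB97M-V/def2-TZVP//B3LYP-D3(BJ)/def2-SVP in the gas phase. The blind forecast of -60.0 kcal/mol for the reaction energy in electronic energy between the separate, relaxed molecules of the two sides at ωB97M-V/def2-TZVP//B3LYP-D3(BJ)/def2-SVP in the gas phase turned out 8.3 kcal/mol too high. The path ends with a -60.9 kcal/mol reaction energy between the minima at the two ends of the path, in electronic energy at ωB97M-V/def2-TZVP//B3LYP-D3(BJ)/def2-SVP in the gas phase.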